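Which bonds change in each of the two rearrangements drawn next, and what does the calculation find for the climb from each starting molecule to its saddle point?

The first reaction is `C=[CH:2][C:11](=[O:12])[CH:9]=[C:4](N)N>>C=[CH:2][C:4](N)(N)[CH:9]=[C:11]=[O:12]`. Five of its atoms carry labels. C2 is the inner carbon of a vinyl group: it bears one hydrogen, is doubly bonded to the terminal methylene carbon and is singly bonded to C11. C11 is the carbonyl carbon of a ketone, and O12 is its oxygen. C9 is the carbon on the other side of the carbonyl group; it bears one hydrogen and is drawn with a double bond to C4. C4 ends the chain and bears two amino groups. The molecule is an open chain with a vinyl group at one end, a ketone in the middle and a double bond with two amino groups at the other end.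

The vinyl group moves along this chain. C11-C2 breaks and C4-C2 forms: C2 leaves the carbonyl carbon and ends on the carbon with the two amino groups. C4-C9 drops to a single bond, and C11-C9 rises to a double bond. In the product C4 is a saturated carbon with four single bonds, to C2, to C9 and to the two nitrogen atoms. C9, C11 and O12 now stand in a row of two cumulated double bonds, a ketene, which the starting molecule did not have. O12 is drawn with a double bond to C11 on both sides of the arrow. At the saddle point four of the five named atoms, C2, C11, C9 and C4, form a ring, and O12 stands outside it. The vinyl double bond and the four nitrogen-hydrogen bonds of the amino groups are drawn alike on both sides.

The second reaction is `C#C[C@H]1[NH:8][C@H:7]1C#N>>C#C[C@H]1[NH2+:8][C-:7]1C#N`. Two of its atoms carry labels. The molecule is an aziridine, a ring of three made of two carbon atoms and one nitrogen atom. One ring carbon, unlabelled, bears an ethynyl group and a hydrogen. C7 is the other ring carbon; it bears a cyano group and the hydrogen H7. N8 is the ring nitrogen, bonded to both ring carbons and to one hydrogen of its own. H7 moves from C7 to its neighbour N8: C7-H7 breaks and N8-H7 forms. In the product N8 bears two hydrogens and a formal positive charge, and C7, left with three bonds, has a formal negative charge next to the cyano group. The ring of three, the ethynyl group and the cyano group are drawn alike on both sides of the arrow.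

Now the two drawings side by side. In each, a group leaves one atom and ends on another atom of the same molecule, and in each one bond forms and one bond breaks. In the vinyl shift the moving atom is a carbon, C2, and it passes from C11 to C4, two atoms that are joined through C9. In the hydrogen shift the moving atom is H7, and it passes between two atoms that are bonded to each other, C7 and N8. The open chain has two further bonds whose drawn order changes; the aziridine has none. The ketene product is drawn free of formal charges, while the aziridine product has two of them on neighbouring ring atoms. Nitrogen is present in both molecules: in the open chain the two amino groups stay what they were, in the aziridine N8 takes up the hydrogen. The open chain has eight bonds to hydrogen, and each of them stands in the product too. The aziridine has four, one at the ethynyl end, one on each ring carbon and one on nitrogen. Read off the drawings, one or more of the bonds that form or break in the second reaction end at a hydrogen atom, in the first reaction none does; both start from one molecule and end as one.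

The level is ωB97M-V/def2-TZVP on geometries from B3LYP-D3(BJ)/def2-SVP in the gas phase throughout; each barrier is counted from the minimum at the reactant end of the path. A frequency calculation at B3LYP-D3(BJ)/def2-SVP gives the zero-point and thermal terms; the temperature is 298.15 K. For the first reaction, in kcal/mol: 64.0 in electronic energy, 61.4 with zero-point energy, 61.4 as an enthalpy, 61.8 as a free energy (harmonic, 1 atm), 61.7 as a free energy (low modes after Grimme, 1 M). For the second reaction, in kcal/mol: 64.1 in electronic energy, 60.5 with zero-point energy, 60.6 as an enthalpy, 60.4 as a free energy (harmonic, 1 atm), 60.4 as a free energy (low modes after Grimme, 1 M). From 1 atm to 1 M neither free-energy barrier moves: in each reaction one species becomes one saddle point. Apart from the standard state, the last step moves the first reaction's barrier by -0.1 and the second's by 0.0 kcal/mol: the low modes' treatment after Grimme.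

For the vinyl shift from C11 to C4, among the 2,894 reactions from one molecule with no hydrogen among the atoms whose bonds form or break, whose changing bonds close a ring of four, the zero-point step has a median of -1.9 and its first and last tenth at -3.3 and -0.8 kcal/mol: the first reaction's, -2.6 kcal/mol, lies between these two tenths. Where H7 goes from C7 to N8, -3.6 kcal/mol is the second reaction's zero-point step; the 624 reactions from one molecule, where a hydrogen goes from carbon to nitrogen, have a median of -3.9, with the first tenth at -4.9 and the last at -3.1 kcal/mol: it lies between the two tenths. In the calculation, adding zero-point energy moves the second reaction's barrier by -3.6 and the first reaction's by -2.6 kcal/mol: the second reaction's step is the lower by 1.0 kcal/mol. Eight bonds to hydrogen can be counted in the drawing of the open chain and four in the aziridine's; above 2,500 cm-1 the first reaction has eight modes in the reactant and eight at the saddle point, the second four and three; in both the first count equals the number of bonds to hydrogen atoms. With C7-H7 named among the breaking bonds of the hydrogen shift, of the two zero-point steps the modes above 2,500 cm-1 give -0.2 in the first reaction and -4.6 kcal/mol in the second, 4.4 kcal/mol apart, the lower in the second reaction; all other modes together give -2.4 in the first and +1.0 kcal/mol in the second. As in 79 of 100 pairs of this kind, the reaction with a hydrogen among the atoms whose bonds form or break has the lower zero-point step. In the second reaction the bond to hydrogen that is being broken has lost its stiff stretch at the saddle point: that motion has become the way over the barrier; half a quantum of a stretch near 3,000 cm-1, some 4 kcal/mol, is no longer there to be paid. For the vinyl shift and the hydrogen shift side by side, the two barriers, within 1.0 kcal/mol of each other in electronic energy, lie 1.3 kcal/mol apart in free energy (low modes after Grimme, 1 M), the first reaction's the higher.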